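We put the step on the board: `c12ccccc2cc(C(Nc2ccc(NC(=O)[C:4]([O-:1])=O)cc2)=O)[nH]1.O=C(NC)[CH2:9][Cl:6]>>O=C(c1cc2ccccc2[nH]1)Nc1ccc(NC(=O)[C:4](=O)[O:1][CH2:9]C(NC)=O)cc1.[Cl-:6]`. O1-C9 forms and C9-Cl6 breaks. The change drawn is a displacement of halide from an alkyl halide by a carboxylate.

Let us read what stands around the reacting atoms. O1 belongs to the substrate: it carries the formal negative charge of the carboxylate group on C4, and C4 is bonded to the carbonyl carbon of an amide, whose nitrogen sits on a benzene ring. The other side of that ring bears a second amide, with the indole beyond it. C9 belongs to the chloroacetamide: it is a methylene carbon between Cl6 and the carbonyl carbon of the methylamide group. In the product O1 is bonded to both C4 and C9, which makes an ester, and Cl6 stands alone as chloride.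

We have some open questions on the board. How long are the two bonds at the transition state, and what angle do O1, C9 and Cl6 make there? Which partner gives up charge? How large is the barrier, and where does the step end?

We take the outer pictures for reference. The computation yields C9-Cl6 measuring 1.79 Å in the path's first minimum, and an O1-C9 distance of 1.43 Å at the product end. Between them, the saddle point has an O1-C9 distance of 1.90 Å and C9-Cl6 at 2.33 Å at the transition state, with O1-C9-Cl6 at 179° in the transition state.

Now we turn to the bonds themselves: bond orders (Wiberg) and charges stem from GFN2-xTB. The computed saddle point has an O1-C9 bond order of 0.41 at the saddle point and a C9-Cl6 bond order of 0.40, beside a C4-O1 bond order of 1.29.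

And the charge? The substrate has given up charge at the transition state, and the chloroacetamide has taken up charge at the saddle point.

That brings us to the energies: values are gas-phase free energy (low modes after Grimme, 1 atm and 298 K), counted from the isolated molecules, except where stated. Behind both energies and geometries stands the neural network potential OrbMol v2.

How high is the climb? The calculation yields a 19.7 kcal/mol barrier. The barrier is that of one initial conformer.

And where does the step come out? The computed answer is a 16.2 kcal/mol reaction energy, between the separate, relaxed molecules of both sides. The potential was fitted to ωB97M-V with def2-TZVPD. The uphill reaction energy belongs to the gas phase, where nothing solvates the small halide ion; in a polar solvent such an alkylation as a rule runs downhill.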